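At the reactant end of the path, before any bond has started to change, one molecule stands alone, and the whole step is drawn as `COC(=O)[C:1]1=[C:3](COC(C)=O)[CH2:4][S:6](=O)(=O)[CH2:7]1>>COC(=O)[C:1]([C:3](COC(C)=O)=[CH2:4])=[CH2:7].O=[S:6]=O`. The step drawn here, read from left to right, is a cheletropic loss of sulfur dioxide from a 3-sulfolene to a diene.

What is that one molecule? It is a ring of five atoms, taken in the order C1, C3, C4, S6 and C7, with C7 joined back to C1. Four of the ring atoms are carbon and one is sulfur. C1 and C3 share the double bond of the ring. C4 and C7 are methylene carbons, each bonded to S6, and S6 also carries two doubly bonded oxygens.

What stands on these atoms? C1 bears a methyl ester group, attached through its carbonyl carbon. C3 bears an acetoxymethyl group, attached through its methylene carbon. C4 and C7 bear two hydrogens each and no other group. C4 is the ring neighbour of the carbon with the acetoxymethyl group, and C7 is the ring neighbour of the carbon with the ester group. The two carbons bonded to S6 therefore differ as drawn.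

Which bonds change? Two bonds break: C4-S6 and C7-S6. No bond forms between atoms that were apart. The remaining changes lie within the carbon skeleton: C4-C3 rises to a double bond, C1-C7 rises to a double bond, and C3-C1 drops to a single bond.

What stands at the other end of the path? There are two molecules. S6 leaves with both of its oxygens as sulfur dioxide, `O=S=O`. The four carbons of the old ring remain as an open chain, the diene `[CH2:4]=[C:3](COC(C)=O)[C:1](=[CH2:7])C(=O)OC`. In it, C7 and C4 are the methylene ends, while C1 and C3 are the two inner carbons, joined by a single bond. The ester group still stands on C1 and the acetoxymethyl group on C3, and neither group holds a bond that changes. Neither product contains a ring.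

At B3LYP-D3(BJ)/def2-SVP in the gas phase: electronic energies, counted from the minimum at the reactant end of the path; a bond's progress is the share made of its change in Wiberg bond order between the path's two ends. The step has a barrier of 19.5 kcal/mol and a reaction energy of +2.7 kcal/mol. The saddle point in numbers: C4-S6 2.26 Å (bond order 0.37) and C7-S6 2.43 Å (bond order 0.28). 56%: so far, on the mean, the two breaking bonds have come at the saddle point; over 408 steps of the class, computed alike, the median is 54%, and the middle eight tenths run from 50% to 58%: this step lies inside that span. Up to a reaction energy of +1.1 kcal/mol, their median, these steps make up the half with the lower reaction energies, with saddle points at a median of 54%; the other half at 55%: in this class the two halves do not part clearly; this step is of the half with the higher reaction energies. The 87 classes computed alike, cut in three by their median reaction energies: in the most downhill third (-107.9 kcal/mol to -31.5 kcal/mol) the classes' saddle points lie at a median of 27%, in the middle third at 39%, in the third at the uphill end (-9.5 kcal/mol to +39.7 kcal/mol) at 51%; this step's class, at +1.1 kcal/mol, is of the last third; for related steps textbooks know this direction, the more downhill the earlier the saddle point, as the Hammond postulate. Oxidised sulfur needs a larger basis than def2-SVP. With the geometries unchanged, a better level, ωB97M-V/def2-TZVP, gives this step a barrier of 33.4 kcal/mol and a reaction energy of +13.9 kcal/mol. At ωB97M-V/def2-TZVP the median reaction energy for this step's class would be about +14 kcal/mol in place of +1.1 kcal/mol.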